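In `[CH2:3]=[CH:9][CH:6]=[O:8]` the terminal methylene carbon C3 is joined through C9 and C6 to the carbonyl oxygen O8, so four atoms carry two conjugated double bonds. In `[CH2:1]=[CH:4]OCC` the carbon C4 bears the ethoxy group and C1 is an unsubstituted methylene end. The product `CCO[C@@H:4]1[CH2:1][CH2:3][CH:9]=[CH:6][O:8]1` is a six-membered ring with one oxygen atom in it. To reach it, C3-C1 forms and O8-C4 forms in the same step. C3-C9 drops to a single bond, C6-O8 drops to a single bond, C1-C4 drops to a single bond, and C9-C6 rises to a double bond. At the transition state the reacting atoms form a ring of six atoms, in the endo arrangement.

The forecaster reasoned that the ethoxy group pushes electron density onto the methylene end of the vinyl ether. It reasoned that this end would then attack the electrophilic terminal carbon of the enal. Such a pairing was expected to narrow the frontier orbital gap, and the forecaster judged the reactants unhindered, so that the climb should be easier than in an all-carbon case. For the reaction energy the forecaster argued that two pi bonds would be traded for two sigma bonds, one of them a strong carbon-oxygen bond. It thought that the lost conjugation of the enal would take back only a part.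

For the energies, the level is ωB97M-V/def2-TZVP//B3LYP-D3(BJ)/def2-SVP in the gas phase and the energies are given in electronic energy, unless something else is named; a barrier is counted from the separated molecules. The saddle point stands at a barrier of 17.9 kcal/mol in electronic energy above the separated molecules at ωB97M-V/def2-TZVP//B3LYP-D3(BJ)/def2-SVP in the gas phase. As to this height, the blind forecast of 20.0 kcal/mol for the barrier in electronic energy above the separated molecules at ωB97M-V/def2-TZVP//B3LYP-D3(BJ)/def2-SVP in the gas phase came out 2.1 kcal/mol too high. Ring closure comes with a reaction energy of -33.7 kcal/mol in electronic energy between the separate, relaxed molecules of the two sides at ωB97M-V/def2-TZVP//B3LYP-D3(BJ)/def2-SVP in the gas phase. The blind forecast of -31.0 kcal/mol for the reaction energy in electronic energy between the separate, relaxed molecules of the two sides at ωB97M-V/def2-TZVP//B3LYP-D3(BJ)/def2-SVP in the gas phase came out 2.7 kcal/mol too high.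

From where the count starts is the next question, and two molecules offer a second answer. For the same saddle point the calculation finds a barrier of 18.3 kcal/mol in electronic energy above the complex of the two partners at ωB97M-V/def2-TZVP//B3LYP-D3(BJ)/def2-SVP in the gas phase. At the level of the geometries, counted from the complex of the two partners the barrier in electronic energy at B3LYP-D3(BJ)/def2-SVP in the gas phase is 2.8 kcal/mol higher than counted from the separated molecules. One caution: in a basis of this size each partner borrows the other's basis functions once the two are close, which lowers the complex and the transition state by a few kcal/mol against the separated molecules (basis-set superposition).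

The level of theory is the other thing varied: with the saddle point and the minima on both sides kept as optimised at B3LYP-D3(BJ)/def2-SVP, the barrier in electronic energy above the separated molecules in the gas phase comes to 10.7 kcal/mol at B3LYP-D3(BJ)/def2-SVP, 15.0 kcal/mol at B3LYP-D3(BJ)/def2-TZVP, 14.1 kcal/mol at ωB97X-D/def2-SVP, 18.1 kcal/mol at ωB97X-D/def2-TZVP and 17.9 kcal/mol at ωB97M-V/def2-TZVP. Taken one at a time, set against B3LYP-D3(BJ)/def2-SVP, B3LYP-D3(BJ)/def2-TZVP//B3LYP-D3(BJ)/def2-SVP raises the barrier, counted from the separated molecules, by 4.3 kcal/mol, both in electronic energy in the gas phase. With the other functional, set against B3LYP-D3(BJ)/def2-SVP, ωB97X-D/def2-SVP//B3LYP-D3(BJ)/def2-SVP raises the barrier, counted from the separated molecules, by 3.4 kcal/mol, both in electronic energy in the gas phase. With both changes made, set against B3LYP-D3(BJ)/def2-SVP, ωB97X-D/def2-TZVP//B3LYP-D3(BJ)/def2-SVP raises the barrier, counted from the separated molecules, by 7.4 kcal/mol, both in electronic energy in the gas phase.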